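Bonds to make and break, by label, in `C[N@@+:5](c1cc(F)cc(F)c1)([CH2:6][C:1]#[CH:3])[O-:7]>>C[N:5](c1cc(F)cc(F)c1)[O:7][CH:3]=[C:1]=[CH2:6]`: C3-O7 is the one to make, C6-N5 the one to break. As drawn, from left to right, this step is a [2,3] shift of propargylamine N-oxides to O-allenyl hydroxylamines. Left side: a tertiary amine oxide. N5 carries a formal plus charge and O7, bound to it, a formal minus. The other groups on N5 are a methyl, a phenyl ring with fluorine at both meta positions, and the propargyl chain, attached through its methylene carbon C6. With four different groups on it, N5 is drawn as a stereocentre. C1 and C3 are the alkyne carbons of that chain, and C3 is the terminal one, bearing a hydrogen. From O7 to C3 the path along the drawn bonds runs through N5, C6 and C1. Right side: a neutral molecule with no formal charges anywhere, in which N5 has three single bonds and no stereo mark. O7 now links N5 to C3, the former alkyne terminus, and C6 has no bond to nitrogen. C1-C6 rises to a double bond. C3-C1 is drawn triple on the left and double on the right. C1 is the central carbon of an allene, with C6 as its methylene end and C3 as the end that bears oxygen and one hydrogen. Everything here is at B3LYP-D3(BJ)/def2-SVP in the gas phase, the geometries and harmonic frequencies too; the class is one in which one molecule becomes another; for both reaction energies the reactant side's energy is taken off the product side's: a difference between the reactant and the product, each at its lowest located minimum; each species counts as an ideal gas at 1 atm, 298.15 K; what is called the entropy term is minus the temperature times the change of entropy: plus where entropy is lost, minus where it is gained. For this step the calculation gives a reaction energy of -27.3 kcal/mol in electronic energy and of -29.0 kcal/mol in free energy: its correction is -1.7 kcal/mol. By itself the entropy term is -1.6 kcal/mol: no molecule is gained or lost, so almost none of the free motion becomes vibration, or vibration free motion; the remaining -0.1 kcal/mol of the correction comes from zero-point energy and thermal enthalpy. Over 17,607 computed steps of every class in which one molecule becomes another (up to 26 non-hydrogen atoms), the correction has a median of +0.1 kcal/mol, and four in five lie between -1.6 kcal/mol and +3.1 kcal/mol; a step of an unknown class can go by the rule by the count of molecules: its electronic reaction energy alone, with a margin of 3.0 kcal/mol. Narrowed to this class (36 counted steps) the median correction is -1.8 kcal/mol and four in five fall between -2.7 kcal/mol and -1.6 kcal/mol; the step told here stands inside that range. Knowing the class sharpens the estimate: take 1.8 kcal/mol off the electronic reaction energy of a further step to reach the one in free energy, margin 0.9 kcal/mol, and at least four in five of the counted corrections lie that near the median; the margins told here describe the correction's spread, not the reaction energy's accuracy. On this step the rule by the count of molecules adds nothing: -27.3 kcal/mol against -29.0 kcal/mol computed, 1.7 kcal/mol apart, inside the count's margin of 3.0 kcal/mol. By the class's rule the estimate is -27.3 kcal/mol less 1.8 kcal/mol, or -29.1 kcal/mol: a gap of 0.1 kcal/mol to the computed -29.0 kcal/mol, inside that rule's margin of 0.9 kcal/mol; on this step the class's rule is the closer of the two. With the geometries unchanged, a better level, ωB97M-V/def2-TZVP, gives this step an electronic reaction energy of -20.1 kcal/mol.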